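As drawn in `CC[C@:7]1(C=O)[CH2:6][C:1](=O)[O:8]1>>CC[C:7](C=O)=[O:8].O=[C:1]=[CH2:6]`, C7 carries an ethyl group and a formyl group, C6 is a methylene carbon, and C1 bears a carbonyl oxygen besides the ring oxygen O8.

The step drawn here, read from left to right, is a [2+2] cycloreversion of a beta-lactone to a ketene and a carbonyl compound.

The reactant `CC[C@:7]1(C=O)[CH2:6][C:1](=O)[O:8]1` is one molecule, a cyclic ester with a four-membered ring. Its ring carbon C7 is a stereocentre as drawn; the products hold no stereocentre. The product side holds two molecules: `CC[C:7](=[O:8])C=O`, with a ketone group and an aldehyde group on adjacent carbons, and the ketene `[CH2:6]=[C:1]=O`. Two bonds break, C6-C7 and O8-C1, and no atoms are joined on the product side that were apart in the reactant. C6-C1 rises to a double bond, and C1 becomes the central carbon of the ketene, with C6 as its methylene end. C7-O8 rises to a double bond, and the former ring oxygen O8 becomes the ketone oxygen of `CCC(=O)C=O`.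

The level is B3LYP-D3(BJ)/def2-SVP in the gas phase, for geometries and harmonic frequencies too; the two reaction energies told here are taken between the separate, relaxed molecules of the two sides, as the product side's energy less the reactant side's; in this class one molecule becomes two; each species counts as an ideal gas at 1 atm, 298.15 K. This step's reaction energy is 29.6 kcal/mol in electronic energy and 11.9 kcal/mol in free energy: a correction of -17.7 kcal/mol. The entropy term alone comes to -14.0 kcal/mol: two molecules move and turn freely where one did, and what was vibration is now free motion; the rest of the correction, -3.7 kcal/mol, is zero-point energy and thermal enthalpy. Whatever the class, over 8,144 computed steps in which one molecule becomes two, the largest with 24 non-hydrogen atoms, the median of the corrections is -15.1 kcal/mol and four in five fall between -17.1 kcal/mol and -13.3 kcal/mol; where no class is known, take 15.1 kcal/mol off the electronic reaction energy and keep a margin of 2.0 kcal/mol. The margin is too narrow for some kinds of splitting, though, which take off about 18 kcal/mol. Set apart as this class, 167 counted steps show a median correction of -17.5 kcal/mol, with -18.4 kcal/mol to -16.9 kcal/mol for four in five; this step lies inside that range. The reaction energy in free energy of a further step of this class is estimated by its electronic reaction energy less 17.5 kcal/mol, the margin being 0.9 kcal/mol (how far that range reaches from its median); it is the correction's spread that the margin measures: how accurate the reaction energy is at this level is another matter. The coarser rule, worked on this step, gives 14.5 kcal/mol where the calculation has 11.9 kcal/mol: 2.6 kcal/mol apart, outside the coarser rule's margin of 2.0 kcal/mol. Worked with the class's median, 29.6 kcal/mol less 17.5 kcal/mol comes to 12.1 kcal/mol, 0.2 kcal/mol from the computed 11.9 kcal/mol, inside the class's margin of 0.9 kcal/mol; on this step the class's rule is the closer of the two.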